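`C1CC1[N+:7](=[CH2:5])[O-:6].NC(=O)[CH:1]=[CH2:9]`

Let us start with the ring, class. Five atoms take part: C5, N7 and O6 from one molecule, C1 and C9 from the other. Trace them round with your finger: C5 to N7, N7 to O6, O6 across to C1, C1 to C9, C9 back across to C5. That loop is where everything in this reaction happens.

Who brings what? The three-atom unit belongs to `C1CC1[N+:7](=[CH2:5])[O-:6]`. In it N7 carries a formal positive charge and a cyclopropyl group, C5 is a methylene end drawn with a double bond to N7, and O6 carries a formal negative charge. The two-atom unit belongs to `NC(=O)[CH:1]=[CH2:9]`. Here C1 bears the amide group and C9 is the methylene end of the alkene. The product is `NC(=O)[C@@H:1]1[O:6][N:7](C2CC2)[CH2:5][CH2:9]1`, a saturated ring of five atoms in which the cyclopropyl group still stands on N7 and the amide group still stands on C1.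

Now read off the bond changes. C5-C9 forms. O6-C1 forms. C5-N7 drops to a single bond. C9-C1 drops to a single bond. The transition state is the exo one, with the amide carbonyl group s-cis to the reacting C9-C1 double bond.

What is left open by the drawings? Three things. Where on the path does the top of the energy lie? How high is it? And do the two new bonds change in step, or does one run in front of the other?

You need two conventions for the walk. For the energies, energies are given in electronic energy at B3LYP-D3(BJ)/def2-SVP in the gas phase, unless something else is named, and a barrier is counted from the complex of the two partners. For the bonds, by bond order is meant the Wiberg bond order in the IAO basis, by charge the IAO charge.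

Set off from the reactant end and watch the two gaps across the ring, the carbon-carbon one and the oxygen-carbon one. On the way up, at 26% of the stretch of the path in which the bonds change the electronic energy at B3LYP-D3(BJ)/def2-SVP in the gas phase is 8.7 kcal/mol above the complex of the two partners, with C5-C9 at 2.28 Å (bond order 0.23), O6-C1 at 2.40 Å (0.14).

Where is the top? In the calculation the transition state lies at 43% of the stretch of the path in which the bonds change. How high is it? The climb comes out as an 11.4 kcal/mol barrier in electronic energy above the complex of the two partners at B3LYP-D3(BJ)/def2-SVP in the gas phase. On the same geometries, the second method yields a 14.9 kcal/mol barrier in electronic energy above the complex of the two partners at ωB97M-V/def2-TZVP//B3LYP-D3(BJ)/def2-SVP in the gas phase.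

Now go over the top toward the product and look at the same two gaps again. Keep your eye on the length and the bond order of each, one beside the other. On the product side, at 75% of the stretch of the path in which the bonds change the electronic energy at B3LYP-D3(BJ)/def2-SVP in the gas phase is 0.5 kcal/mol above the complex of the two partners, with C5-C9 at 1.60 Å (bond order 0.90), O6-C1 at 1.97 Å (0.59).

That leaves the last question, the one about the sequence of the two new bonds. Do they keep pace? The computed bond orders settle it: along the path O6-C1 lags behind C5-C9.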